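How high is the barrier when an aromatic ring has to swing past its neighbour? Start with the drawings. Here is compound P: `CCNCc1cn[cH:2][c:7](-[c:3]2[cH:1]ccc3[nH]nc(-[c:6]4nc5c(F)cc(F)cc5[nH]4)[c:10]32)[c:5]1[CH3:8]`. A pyridine ring with a methyl group and an ethylaminomethyl arm hangs from the benzene half of an indazole, and the pyrazole half of that indazole carries a difluorobenzimidazole. Now compound Q: `c1ccc(-c2c[n:12]3c(n2)s[cH:13][c:18]3-[c:14]2[cH:15]ccc[c:16]2[CH3:17])cc1`. A methylphenyl ring hangs from the thiazole half of a fused imidazothiazole, and the imidazole half carries a phenyl group. The step, each time, is a biaryl-type turn through the plane. What is alike at the moving part: each axis is a single bond from ring carbon to ring carbon, with a fused ring system at the far end. What differs: C3 sits in a benzene ring and C7 in a pyridine ring, whereas C18 sits in a ring holding sulfur and nitrogen and C14 in a benzene ring. Both geometries and energies stem from OrbMol v2, a neural network potential. Take compound P, and read the edges of the ring pair before touching any energy. Of the four atoms beside the axis of compound P, C5 bears a methyl group, C2 bears a hydrogen, C10 belongs to a fused ring and C1 bears a hydrogen. Going through the plane brings C10 of compound P past C2 and C1 past C5. Barriers start from the starting minimum, in gas-phase electronic energy. For the climb itself the computation yields a barrier of 25.1 kcal/mol for compound P. A single starting conformer stands behind each barrier. Add a barrier of 23.7 kcal/mol for the way back of compound P to the notes. Counted from the start, the final form of compound P is 1.4 kcal/mol higher. Now the geometry along the path. The twist about C3-C7 of compound P reads 12° at the saddle, against about 70° in the form it leaves and about 85° in the form it reaches. The torsion angle C10-C3-C7-C5 of compound P measures 164° in the transition state. Where C10 of compound P passes C2, the nearest approach is C6···H2 at 2.14 Å. At the saddle point, where C1 of compound P meets C5, H1···H8 is down to 2.02 Å. C3-C7 of compound P goes from 1.49 Å in the form it leaves to 1.50 Å at the saddle and to 1.49 Å in the form it reaches. The angle C3-C7-C5 of compound P is 121° in the form it leaves, 125° in the transition state and 123° in the form it reaches. Each molecule has a single located transition state here, and others may exist. Compound Q gets the same reading, edges and then energy. Around C14-C18 of compound Q, C15 bears a hydrogen, C16 bears a methyl group, C13 bears a hydrogen and N12 belongs to a fused ring. In the flat form of compound Q C16 lines up with C13, and C15 with N12. On this drawing the calculation returns a climb of 7.9 kcal/mol to the saddle point for compound Q. The end minus the start of compound Q comes to 0.0 kcal/mol, and the two count as level. In the form it leaves the angle between the two ring planes of compound Q is about 50°, at the saddle point 0°, in the form it reaches about 55°. The potential imitates ωB97M-V in def2-TZVPD. On the edge where C16 of compound Q faces C13, the closest contact at the transition state is H17···H13 at 1.99 Å. Compound Q passes over a barrier 17.2 kcal/mol lower than that of compound P. Before I file that gap under the axis, a last look at the drawings: the fused ring systems, the side chains and the ring holding sulfur all belong to separate skeletons. These are different molecules, so a gap in barrier need not come from the axis alone.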